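Look at the board: `COC[CH:3]=[CH2:4].N#Cc1cccc([C:1](=[O:7])[O:8][OH:2])c1>>COC[C@@H:3]1[CH2:4][O:2]1.N#Cc1cccc([C:1]([OH:7])=[O:8])c1`. What catches your eye? The forecaster thought of the cyano group on the ring above all; it reasoned that this group should make O2 more electrophilic and give a better leaving group.

As drawn, from left to right, this step is an epoxidation of an alkene by a peracid (the Prilezhaev reaction). Partner A is `[CH2:4]=[CH:3]COC`, which bears C3 and C4, and partner B is `N#Cc1cccc([C:1](=[O:7])[O:8][OH:2])c1`, which bears C1, O2, O7, O8 and H2.

Now read the drawing with me. In partner B, O2 is bonded to O8 and to H2. C3 and C4 are the two alkene carbons of partner A, and C3 bears the methoxymethyl group. On the product side, O2 is bonded to both C3 and C4, and the former H2 is bonded to O7. Three bonds form, C4-O2, C3-O2 and H2-O7, and two break, O2-H2 and O2-O8.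

How high should the climb be? The forecaster argued that the methoxymethyl group would make the alkene somewhat less nucleophilic. It reasoned that the cyano group should lower the barrier. The forecaster inferred a single figure from those two effects.

And the shape of the saddle point? The forecaster expected the forming bonds to be still long, C4-O2 among them. It expected the proton to have moved very little, with O2-H2 stretched only slightly. The forecaster thought the O2-O8 bond would be only partly broken. From those three features it concluded that the transition state would be early.

Now to the calculation. The optimised saddle point has a single imaginary frequency of 425i cm-1, and the path runs in one stage. Take the unsubstituted end of the alkene, C4. In the optimised structure you find C4-O2 at 2.07 Å at the transition state. The forecast of 2.00 Å for C4-O2 came out 0.07 Å too short, which counts as a hit. And its neighbour? C4-O2 at the transition state, 2.07 Å, is shorter than C3-O2, 2.14 Å. For comparison, the finished ring has C4-O2 at 1.43 Å at the product end of the path and C3-O2 at 1.44 Å.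

Now the proton. You start from O2-H2 at 0.99 Å at the reactant end of the path and reach O2-H2 at 1.01 Å at the transition state. The forecast of 1.02 Å for O2-H2 came out 0.01 Å too long, which counts as a hit. Where does H2 stand relative to O7? The saddle point has H2-O7 at 1.65 Å, and the path ends with H2-O7 at 0.99 Å at the product end of the path. The peroxide bond runs from O2-O8 at 1.42 Å at the reactant end of the path to O2-O8 at 1.81 Å at the transition state.

How far has each bond come? Charges are IAO charges and bond orders are Wiberg bond orders in the IAO basis, at B3LYP-D3(BJ)/def2-SVP. Begin with the two carbon-oxygen bonds: C4-O2 has made 33% of its change in bond order at the transition state, and C3-O2 has made 28% of its change in bond order. On the peracid side, O2-O8 has made 45% of its change in bond order, while H2-O7 has made 14% of its change in bond order. O2-H2 has made 8% of its change in bond order. On average the several forming and breaking bonds stand at 26% of their change in bond order. The blind forecast that the transition state would be early holds: the transition state is early.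

Now for the energies, and one convention comes ahead of them: the level is ωB97M-V/def2-TZVP//B3LYP-D3(BJ)/def2-SVP in the gas phase and the energies are given in electronic energy, unless something else is named; a barrier is counted from the separated molecules. Which way do the frontier orbitals face? The gap from the HOMO of partner B to the LUMO of partner A at B3LYP-D3(BJ)/def2-SVP, 7.9 eV, is larger than the gap from the HOMO of partner A to the LUMO of partner B at B3LYP-D3(BJ)/def2-SVP, 4.5 eV. What does it cost to bring the two partners into shape? The electronic distortion energy of partner B at B3LYP-D3(BJ)/def2-SVP in the gas phase, 25.4 kcal/mol, is larger than that of partner A, 2.4 kcal/mol. Against that cost stands an electronic interaction energy of -17.6 kcal/mol between the two distorted partners at the transition state at B3LYP-D3(BJ)/def2-SVP in the gas phase. Across the whole step you have a reaction energy in electronic energy between the separate, relaxed molecules of the two sides at ωB97M-V/def2-TZVP//B3LYP-D3(BJ)/def2-SVP in the gas phase that comes to -51.4 kcal/mol.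

And the barrier itself? On the geometries optimised at B3LYP-D3(BJ)/def2-SVP, the saddle point's and those of the minima on both sides, the barrier in electronic energy above the separated molecules in the gas phase comes to 10.1 kcal/mol at B3LYP-D3(BJ)/def2-SVP, 13.0 kcal/mol at B3LYP/6-31G(d), 7.3 kcal/mol at B3LYP-D3(BJ)/6-31G(d), 14.1 kcal/mol at PBE0-D3(BJ)/def2-SVP and 21.5 kcal/mol at ωB97M-V/def2-TZVP. The blind forecast of 15.0 kcal/mol for the barrier in electronic energy above the separated molecules at ωB97M-V/def2-TZVP//B3LYP-D3(BJ)/def2-SVP in the gas phase came out 6.5 kcal/mol too low.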